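Drawn out, the two reactions share the aldehyde `[O:3]=[CH:6]C1CC1`: its carbonyl is C6 and O3, and a cyclopropyl group sits on C6. The diene partner is `[CH2:7]=[CH:1]/[CH:5]=[CH:9]/C#N` in the cyano member and `[CH2:7]=[CH:1][CH:5]=[CH2:9]` in the hydrogen member. Its chain runs C7, C1, C5, C9, and the one thing that varies is the group on C9: a cyano group or a plain hydrogen. C9 gains a bond. The change therefore sits directly on a reacting atom. C7-C6 forms at one end of the chain and C9-O3 forms at the other, and the reacting atoms make a ring of six atoms at the transition state, endo in both members. In the same step C1-C5 rises to a double bond, while C7-C1, C5-C9 and C6-O3 each drop to a single bond.

From the structures the forecaster pictured charge flowing from the diene into the carbonyl. It reasoned that C9 would take on positive character. The forecaster argued that a cyano group on C9 would destabilise that positive end and make the diene a poorer donor. It also expected the cyano reactant to give up some extra conjugation on reaching the transition state. The forecaster concluded that the hydrogen member would have the lower barrier, and it guessed a specific size for the gap.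

Unless something else is named, an energy here is an electronic energy at ωB97M-V/def2-TZVP on geometries from B3LYP-D3(BJ)/def2-SVP in the gas phase, and a barrier is counted from the separated molecules. The blind forecast that the hydrogen member would have the lower barrier holds: the barrier in electronic energy above the separated molecules at ωB97M-V/def2-TZVP//B3LYP-D3(BJ)/def2-SVP in the gas phase for the cyano member, 31.1 kcal/mol, is higher than that for the hydrogen member, 29.0 kcal/mol. On the size of the gap, the blind forecast of 2.0 kcal/mol for the gap by which the hydrogen member would lie below the other, both barriers taken in electronic energy above the separated molecules at ωB97M-V/def2-TZVP//B3LYP-D3(BJ)/def2-SVP in the gas phase, came out 0.1 kcal/mol too small, which counts as a hit. Stated from one member to the other, the barrier in electronic energy above the separated molecules at ωB97M-V/def2-TZVP//B3LYP-D3(BJ)/def2-SVP in the gas phase of the cyano member lies 2.1 kcal/mol above that of the hydrogen member.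

Now the transition states, bond by bond. Bond orders are Wiberg bond orders in the IAO basis, at B3LYP-D3(BJ)/def2-SVP. The group stands on C9. The bond to ask about next is C9-O3. Across the two members, the two members are about the same in the mean share of their change in bond order that the two forming bonds have made and the share of its change in bond order that C9-O3 has made, all at the transition state.

C7 stands at the other end of the diene chain, three bonds from C9. The bond to look at there is C7-C6. In the calculation, C7-C6 stands at 47% of its change in bond order at the transition state of the hydrogen member, and C7-C6 stands at 52% of its change in bond order at the transition state of the cyano member.

How evenly do the bonds change in each member? The synchronicity at the transition state of the cyano member, 0.81, is smaller than that at the transition state of the hydrogen member, 0.90. Where along the path does the saddle point sit? The transition state is central in both members.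

Then the end of the step, with the new ring closed in both products. The reaction energy in electronic energy between the separate, relaxed molecules of the two sides at ωB97M-V/def2-TZVP//B3LYP-D3(BJ)/def2-SVP in the gas phase for the cyano member, -19.6 kcal/mol, is higher than that for the hydrogen member, -24.1 kcal/mol. One more look at the two barriers: the barrier in electronic energy above the separated molecules at B3LYP-D3(BJ)/def2-SVP in the gas phase for the cyano member, 27.0 kcal/mol, is higher than that for the hydrogen member, 24.4 kcal/mol.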